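Question: when `COc1ccc(C2=CCC(=O)[C@@H]2C)cc1` loses carbon monoxide, what barrier leads to each of the two dienes, the E-alkene and the Z-alkene, and how do the two transition states differ?

The labelled reactant is `COc1ccc([C:6]2=[CH:1][CH2:7][C:2](=[O:8])[C@@H:9]2C)cc1`. Its ring has five atoms: C2, C7, C1, C6 and C9. C2 is the carbonyl carbon and carries O8. One neighbour of C2 is C7, a methylene group. The other neighbour is C9, a stereocentre that bears a methyl group and one hydrogen. C6 carries the methoxyphenyl group and is joined to C9 on one side and to C1 on the other, by the ring double bond. C1 bears one hydrogen and is joined to C7.

The whole change is `COc1ccc([C:6]2=[CH:1][CH2:7][C:2](=[O:8])[C@@H:9]2C)cc1>>COc1ccc(/[C:6]([CH:1]=[CH2:7])=[CH:9]/C)cc1.[C-:2]#[O+:8]`. Two bonds break, C7-C2 and C9-C2, and C2 leaves with O8 as carbon monoxide. C7-C1 rises to a double bond, C6-C9 rises to a double bond, C2-O8 rises to a triple bond, and C1-C6 drops to a single bond. The four carbons C7, C1, C6 and C9 remain as a diene.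

The same bonds change on both paths. The fork lies at the new C6-C9 double bond. One path gives the E-alkene `[CH2:7]=[CH:1]/[C:6](=[CH:9]\C)c1ccc(OC)cc1`, with the methyl group on C9 trans to the aryl group on C6 and cis to the vinyl unit. The other path gives the Z-alkene `[CH2:7]=[CH:1]/[C:6](=[CH:9]/C)c1ccc(OC)cc1`, with the methyl group on C9 cis to the aryl group and trans to the vinyl unit.

The forecaster reasoned that the diene would still be held in the shape of the ring in the transition structure. It reasoned that the methyl group would turn inward on the way to the E-alkene, toward the hydrogen on C1 and the emerging C7 terminus, but it was mistaken about that hydrogen, which in this shape points away from the methyl group. It reasoned that the methyl group would turn outward into open space on the way to the Z-alkene. The forecaster thought that the aryl group would be a weak counterweight at the saddle point. The forecaster expected that the Z-alkene path would have the lower barrier, and that the gap would be the penalty for the inward turn.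

Barriers are counted from the reactant at its lowest located minimum; unless something else is named they are given in electronic energy, in the gas phase, at ωB97M-V/def2-TZVP//B3LYP-D3(BJ)/def2-SVP. As to the order of the two paths, the blind forecast that the Z-alkene path would have the lower barrier holds: the barrier in electronic energy above the reactant at its lowest located minimum at ωB97M-V/def2-TZVP//B3LYP-D3(BJ)/def2-SVP in the gas phase on the E-alkene path, 60.8 kcal/mol, is higher than that on the Z-alkene path, 55.8 kcal/mol. The blind forecast of 2.5 kcal/mol for the gap by which the Z-alkene path would lie below the other, both barriers taken in electronic energy above the reactant at its lowest located minimum at ωB97M-V/def2-TZVP//B3LYP-D3(BJ)/def2-SVP in the gas phase, came out 2.5 kcal/mol too small.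

The barrier in electronic energy above the reactant at its lowest located minimum at ωB97M-V/def2-TZVP//B3LYP-D3(BJ)/def2-SVP in the gas phase of the Z-alkene path lies 5.0 kcal/mol below that of the E-alkene path. The Z-alkene path is favoured over the E-alkene path, of the paths computed. Beside these stands a second pair of barriers: the barrier in electronic energy above the reactant at its lowest located minimum at B3LYP-D3(BJ)/def2-SVP in the gas phase on the Z-alkene path, 53.8 kcal/mol, is lower than that on the E-alkene path, 58.4 kcal/mol. Next come the separated products, carbon monoxide and each diene. The reaction energy in electronic energy between the separate, relaxed molecules of the two sides at ωB97M-V/def2-TZVP//B3LYP-D3(BJ)/def2-SVP in the gas phase on the E-alkene path, 27.1 kcal/mol, is higher than that on the Z-alkene path, 25.6 kcal/mol.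

The two saddle points come next, bond by bond. Bond orders are Wiberg bond orders in the IAO basis, at B3LYP-D3(BJ)/def2-SVP. The transition state is central in both paths. The E-alkene saddle point shows lengths of 2.29 Å for C7-C2 and 2.00 Å for C9-C2 at the E-alkene transition state. There, C7-C2 has covered 67% of the way to its product bond order, and C9-C2 has covered 52% of the way to its product bond order. At the E-alkene transition state, C9-C2 is less advanced than C7-C2.

The Z-alkene saddle point shows lengths of 2.13 Å for C7-C2 and 2.10 Å for C9-C2 at the Z-alkene transition state. There, C7-C2 has covered 59% of the way to its product bond order, and C9-C2 has covered 57% of the way to its product bond order. At the Z-alkene transition state, C7-C2 and C9-C2 are about equally far along.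

Set side by side, C7-C2 at the Z-alkene transition state, 2.13 Å, is shorter than that bond at the E-alkene transition state, 2.29 Å. For the other breaking bond, C9-C2 at the E-alkene transition state, 2.00 Å, is shorter than that bond at the Z-alkene transition state, 2.10 Å. In bond order, the share of its change in bond order that C7-C2 has made at the E-alkene transition state, 67%, is larger than that at the Z-alkene transition state, 59%.

Does the barrier go with the C9-C2 distance at the transition state in this pair?

In this pair the lower barrier in electronic energy above the reactant at its lowest located minimum at ωB97M-V/def2-TZVP//B3LYP-D3(BJ)/def2-SVP in the gas phase goes with the longer C9-C2 distance at the transition state.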